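Start with the groups as drawn: `c1csc([C:9]#[N+:2][O-:8])c1.c1coc([CH:3]=[CH2:7])n1>>c1csc([C:9]2=[N:2][O:8][CH2:7][C@H:3]2c2ncco2)c1`. On the left, C9 carries a thiophene ring, through the ring carbon next to sulfur, and is triply bonded to N2. N2 bears a positive formal charge and is joined to O8, which bears a negative one. In the partner, C3 carries an oxazole ring, through the ring carbon between oxygen and nitrogen, and is doubly bonded to C7, an unsubstituted methylene end.

The step drawn here, read from left to right, is a 1,3-dipolar cycloaddition of a nitrile oxide to an alkene.

Two bonds form, C9-C3 and O8-C7, so the product holds a new five-membered ring. C3-C7 drops to a single bond, and C9-N2 drops to a double bond. The thiophene ring stays on C9 and the oxazole ring stays on C3.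

The saddle point between the two sides, where the reacting atoms form a ring of five atoms, was located at B3LYP-D3(BJ)/def2-SVP in the gas phase, and the minima on both sides were optimised at that level too. Every other level taken up here is a single point on those optimised structures. How high is the barrier to this ring closure, what is the reaction energy, and how far do these values differ from level to level?

Energies are given in electronic energy at B3LYP-D3(BJ)/def2-SVP in the gas phase and a barrier is counted from the separated molecules, unless something else is named.

The geometry's own level provides the reference, with a barrier of 7.7 kcal/mol above the separated molecules, in electronic energy at B3LYP-D3(BJ)/def2-SVP in the gas phase. For the step as a whole, the calculation gives a reaction energy that comes to -39.7 kcal/mol between the separate, relaxed molecules of the two sides, in electronic energy at B3LYP-D3(BJ)/def2-SVP in the gas phase.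

Next come the single points. The saddle point now stands at a barrier of 13.9 kcal/mol above the separated molecules, in electronic energy at B3LYP/6-31G(d)//B3LYP-D3(BJ)/def2-SVP in the gas phase. The two sides of the step are separated by a reaction energy that comes to -35.8 kcal/mol between the separate, relaxed molecules of the two sides, in electronic energy at B3LYP/6-31G(d)//B3LYP-D3(BJ)/def2-SVP in the gas phase. In electronic energy in the gas phase, the change from B3LYP-D3(BJ)/def2-SVP to B3LYP/6-31G(d)//B3LYP-D3(BJ)/def2-SVP raises the barrier, counted from the separated molecules, by 6.2 kcal/mol.

The next two single points differ from each other in basis set alone. The first of the pair gives the saddle point a barrier of 11.1 kcal/mol above the separated molecules, in electronic energy at M06-2X/6-31G(d)//B3LYP-D3(BJ)/def2-SVP in the gas phase. Its companion value for the whole step is a reaction energy that comes to -50.4 kcal/mol between the separate, relaxed molecules of the two sides, in electronic energy at M06-2X/6-31G(d)//B3LYP-D3(BJ)/def2-SVP in the gas phase. In electronic energy in the gas phase, the change from B3LYP-D3(BJ)/def2-SVP to M06-2X/6-31G(d)//B3LYP-D3(BJ)/def2-SVP raises the barrier, counted from the separated molecules, by 3.4 kcal/mol.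

The second of the pair gives the same saddle point a barrier of 15.7 kcal/mol above the separated molecules, in electronic energy at M06-2X/def2-TZVP//B3LYP-D3(BJ)/def2-SVP in the gas phase. The step as a whole comes with a reaction energy that comes to -43.1 kcal/mol between the separate, relaxed molecules of the two sides, in electronic energy at M06-2X/def2-TZVP//B3LYP-D3(BJ)/def2-SVP in the gas phase. In electronic energy in the gas phase, the change from B3LYP-D3(BJ)/def2-SVP to M06-2X/def2-TZVP//B3LYP-D3(BJ)/def2-SVP raises the barrier, counted from the separated molecules, by 8.0 kcal/mol.

One single point remains. Here the saddle point has a barrier of 12.0 kcal/mol above the separated molecules, in electronic energy at ωB97M-V/def2-TZVP//B3LYP-D3(BJ)/def2-SVP in the gas phase. The whole step carries a reaction energy that comes to -47.5 kcal/mol between the separate, relaxed molecules of the two sides, in electronic energy at ωB97M-V/def2-TZVP//B3LYP-D3(BJ)/def2-SVP in the gas phase. In electronic energy in the gas phase, the change from B3LYP-D3(BJ)/def2-SVP to ωB97M-V/def2-TZVP//B3LYP-D3(BJ)/def2-SVP raises the barrier, counted from the separated molecules, by 4.3 kcal/mol.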